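Bonds to keep track of in `FC(F)(F)O[C@H:4]1[CH:3]=[CH:9][O:5]1>>FC(F)(F)O/[CH:4]=[CH:3]/[CH:9]=[O:5]`: O5-C4 has to break, while O5-C9, C3-C4 and C9-C3 each have to change order, and that is the whole list. The step drawn here, read from left to right, is a four-electron ring opening of a 2H-oxete.

Start with the reactant, `FC(F)(F)O[C@H:4]1[CH:3]=[CH:9][O:5]1`. It is a four-membered ring, and going round it the atoms run C4, C3, C9, O5 and back to C4. O5 is the one ring oxygen and is joined to both C4 and C9. C3 and C9 share the ring's double bond and carry one hydrogen each. C4 is the saturated ring carbon. It carries one hydrogen and, outside the ring, an oxygen bearing a trifluoromethyl group, so two oxygens sit on C4: O5 in the ring and the substituent oxygen. C4 is also a stereocentre, drawn with one defined configuration. The substituent oxygen and the trifluoromethyl group carry no labels, and none of their bonds are on the list.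

Now the changes, one at a time. O5-C4 breaks, and this opens the ring. O5-C9 rises to a double bond. C3-C4 rises to a double bond. C9-C3 drops to a single bond. No new bond forms between atoms that were unbonded in the reactant, so one molecule goes in, one comes out, and the two are isomers.

The product, `[O:5]=[CH:9]/[CH:3]=[CH:4]/OC(F)(F)F`, is an open chain with two new double bonds. C9 and O5 now form an aldehyde, with O5 as the terminal oxygen, and C3 and C4 share a carbon-carbon double bond, drawn trans, with C4 bearing the substituent oxygen and one hydrogen.

In this class one molecule passes through the saddle point; level, geometries and harmonic frequencies: B3LYP-D3(BJ)/def2-SVP; an ideal gas, 298.15 K, 1 atm; barriers count from the reactant at its lowest located minimum. The Gibbs free energy of activation is the electronic barrier plus the changes in zero-point energy and thermal enthalpy, plus the entropy term, which is minus the temperature times the change in entropy. 16.5 kcal/mol in electronic energy, 15.1 kcal/mol in free energy: a correction of -1.4 kcal/mol. By itself the entropy term is -0.1 kcal/mol: on one molecule's way to the saddle point, translation and nearly all rotation stay as they were. In the 212 reactions counted for this class the median correction is -1.9 kcal/mol, four in five from -2.6 kcal/mol to -1.0 kcal/mol; here it lies inside that range. Taking 1.9 kcal/mol off the electronic barrier of each of these reactions gave the one in free energy to within 0.9 kcal/mol in at least four cases in five: the margin to keep. Here: 16.5 kcal/mol less 1.9 kcal/mol leaves 14.6 kcal/mol, against 15.1 kcal/mol computed: 0.5 kcal/mol apart, inside the margin.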